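`c1ccc([C@@:4]23[C@H]4C[C@H]4[C@@H:6]([CH:3]=[N:5]2)[N:2]=[N:8]3)cc1`

In the bicyclic reactant, C4 carries a phenyl group and is bonded to N5, the nitrogen of the imine, and to N8 of the azo bridge. C6 carries a hydrogen and is bonded to C3, the imine carbon, and to N2, the other nitrogen of the bridge. Each of C4 and C6 is also bonded to one carbon of a cyclopropane ring. N2 and N8 are joined by a double bond. The step as drawn is `c1ccc([C@@:4]23[C@H]4C[C@H]4[C@@H:6]([CH:3]=[N:5]2)[N:2]=[N:8]3)cc1>>c1ccc([C:4]2=[N:5][CH:3]=[CH:6][C@@H]3C[C@@H]32)cc1.[N:2]#[N:8]`. The step drawn here, read from left to right, is a retro-Diels-Alder loss of dinitrogen from the bicyclic adduct of an azine and an alkene. Two bonds break, C4-N8 and N2-C6. In the drawn product, C4-N5 and C6-C3 are double bonds, C3-N5 is a single bond, and N8-N2 is the triple bond of dinitrogen.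

From these structures, the two breaking bonds should behave differently. The forecaster reasoned that electron deficiency or radical character at C4 would spread over the phenyl ring and the imine, and mistakenly held that C6 should find help only from the cyclopropane ring, when in fact radical character at C6 could also spread over the imine through C3. The forecaster concluded that C4-N8 would change before N2-C6. The forecaster pictured a path in two stages, with cleavage at C4 and then the departure of dinitrogen from C6. The forecaster expected a central transition state because a carbon-nitrogen bond would need considerable stretching before any gain set in. The forecaster expected a barrier below that of an unactivated bicyclic azo compound because C4 should gain stabilisation from its neighbours and the ring should gain conjugation.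

For the path itself, what follows is electronic energy at B3LYP-D3(BJ)/def2-SVP in the gas phase wherever nothing else is named, with each barrier counted from the minimum at the reactant end of the path. Throughout, the bond orders are of Wiberg's kind, in the IAO basis. Where does the transition state lie? The transition state comes at 15% of the stretch of the path in which the bonds change. For the bonds from C4 and C6 to the bridge, 15% into the stretch of the path in which the bonds change, the electronic energy at B3LYP-D3(BJ)/def2-SVP in the gas phase stands at 1.4 kcal/mol above the minimum at the reactant end of the path; C4-N8 is 1.76 Å long (bond order 0.65), N2-C6 is 1.71 Å long (0.70). The climb comes out as a 3.7 kcal/mol barrier in electronic energy above the minimum at the reactant end of the path at ωB97M-V/def2-TZVP//B3LYP-D3(BJ)/def2-SVP in the gas phase. The path's own profile holds a 1.4 kcal/mol barrier in electronic energy above the minimum at the reactant end of the path at B3LYP-D3(BJ)/def2-SVP in the gas phase. The blind forecast of 26.0 kcal/mol for the barrier in electronic energy above the minimum at the reactant end of the path at B3LYP-D3(BJ)/def2-SVP in the gas phase came out 24.6 kcal/mol too high. As to the position of the saddle point, the blind forecast that the transition state would be central does not hold: judged by how far the bond changes have come at the transition state, 23% on average (under 40% early, over 60% late), the transition state is early; the per cent of the stretch says where it lies on the way, which is another measure.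

Do C4-N8 and N2-C6 change together or one after the other? The blind forecast that C4-N8 would change before N2-C6 along the path does not hold: along the path C4-N8 and N2-C6 change together. At the transition state, C4-N8 and N2-C6 are about equally far along. C4-N8 is half changed at 31% of the stretch of the path in which the bonds change, and N2-C6 is half changed at 33% of that stretch. On the shape of the path, the blind forecast that the path would run in two stages does not hold: along the path the bonds change in one stage.

Next, for the same bonds at C4 and C6, 77% into the stretch of the path in which the bonds change, the electronic energy at B3LYP-D3(BJ)/def2-SVP in the gas phase stands at 27.7 kcal/mol below the minimum at the reactant end of the path; C4-N8 is 2.30 Å long (bond order 0.09), N2-C6 is 2.33 Å long (0.10). At 77% of that stretch the path is not yet at its end: the energy there lies 19.9 kcal/mol above the minimum at the product end of the path. The calculation assigns the step a reaction energy of -47.6 kcal/mol in electronic energy between the minima at the two ends of the path at B3LYP-D3(BJ)/def2-SVP in the gas phase.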